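What is the barrier of the step `FC(F)(F)[C:9]#[N+:4][S-:8].C[CH:1]=[O:6]>>C[C@@H:1]1[S:8][N:4]=[C:9](C(F)(F)F)[O:6]1` in two kinds of calculation on the same geometries, and where does this step stand among the steps of its class? The step drawn here, read from left to right, is a 1,3-dipolar cycloaddition of a nitrile sulfide to a carbonyl group.

The bonds to be made are C9-O6 and S8-C1, and no bond is broken outright. C9-N4, a triple bond as drawn, drops to a double bond, and O6-C1 drops to a single bond. One molecule is trifluoroacetonitrile sulfide, an open chain of the three atoms C9, N4 and S8. C9 carries the trifluoromethyl group and is joined to N4 by the triple bond. N4 bears a formal positive charge and has S8 as its other neighbour. S8 is a terminal atom with a formal negative charge and no further substituent. The other molecule is acetaldehyde. Its carbonyl carbon C1 carries a methyl group and one hydrogen, and its oxygen O6 is terminal, bound to C1 alone by a double bond. The two ends of the chain take the two atoms of the carbonyl group: C9 bonds to O6, and S8 bonds to C1. N4 gains no new neighbour and remains between C9 and S8. No hydrogen changes place. New in the product is a five-membered ring of C1, S8, N4, C9 and O6, and both formal charges are gone. C9 now bears the trifluoromethyl group, O6 and a double bond to N4. C1 is a new stereocentre bearing the methyl group, a hydrogen, O6 and S8, drawn as one enantiomer.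

Electronic energies in the gas phase, barriers from the separated molecules; both levels on geometries from B3LYP-D3(BJ)/def2-SVP. -6.0 kcal/mol: by so much this step's barrier moves from B3LYP/def2-SVP, 8.0 kcal/mol, to B3LYP-D3(BJ)/def2-SVP, 2.0 kcal/mol. Of its class 35 steps are computed alike: for them that move has a median of -7.5 kcal/mol, and eight of ten lie between -9.1 kcal/mol and -5.8 kcal/mol: this step lies inside that span. The barrier at B3LYP/def2-SVP with the class's median added came within 1.7 kcal/mol of the barrier at B3LYP-D3(BJ)/def2-SVP in eight of ten or more of these steps: allow for as much on a next step of the class. For this step the sum is 0.5 kcal/mol and the barrier at B3LYP-D3(BJ)/def2-SVP 2.0 kcal/mol: 1.5 kcal/mol apart, within the allowance; taken as it is, the barrier at B3LYP/def2-SVP misses that at B3LYP-D3(BJ)/def2-SVP by 6.0 kcal/mol; this step is one of the 35 steps counted.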